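`COc1cs[c:6]([N:7]=[N+:2]=[N-:9])[n:5]1`

Read as drawn, the starting molecule carries an azide group on C6 of a thiazole ring and a methoxy group on the ring carbon bonded to N5: `COc1cs[c:6]([N:7]=[N+:2]=[N-:9])[n:5]1>>COc1cs[c:6]2[n:7][n:2][n:9][n:5]12`. The step drawn here, read from left to right, is an azide-tetrazole ring closure. The five-membered ring of the reactant holds one sulfur, one nitrogen and three carbons. C6 stands between the sulfur and N5, and it bears the azide group through N7. The azide chain runs from N7 through N2, which carries the formal positive charge, to N9, which carries the formal negative charge. N5 is the ring nitrogen: as drawn it bears neither a hydrogen nor a substituent, and its two neighbours are C6 and the methoxy-bearing carbon. The remaining ring carbon lies between the methoxy-bearing carbon and the sulfur, and it bears one hydrogen. Reactant and product are isomers, and the drawing marks one bond as forming and none as breaking. The end of the azide chain bonds to the ring nitrogen: N5-N9 forms. In a Kekulé drawing of the two structures, C6-N5 and N7-N2 drop to single bonds and C6-N7 gains double-bond character. New in the product is a second five-membered ring of C6, N7, N2, N9 and N5, fused to the sulfur-containing ring along C6-N5. N5 now bears three ring bonds, to N9, C6 and the methoxy-bearing carbon, and the formal charges of the azide group are gone. On geometries from B3LYP-D3(BJ)/def2-SVP throughout: electronic energies in the gas phase, with barriers from the reactant at its lowest located minimum. This step's barrier is 25.9 kcal/mol at B3LYP-D3(BJ)/def2-SVP and 23.5 kcal/mol at ωB97M-V/def2-TZVP: it moves by -2.4 kcal/mol. The class's own record, 355 steps computed alike: a median move of -0.4 kcal/mol, eight of ten from -1.0 kcal/mol to +0.8 kcal/mol: this step lies under the lower end of that span. A small median move, -0.4 kcal/mol: on a next step of this class computed alike allow for 1.2 kcal/mol around the barrier at B3LYP-D3(BJ)/def2-SVP with the median added: so near the sum came to the barrier at ωB97M-V/def2-TZVP in eight of ten or more of these steps. Tried on this step: 25.5 kcal/mol expected, 23.5 kcal/mol found at ωB97M-V/def2-TZVP: off by 2.0 kcal/mol, outside the allowance.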